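What is the barrier for the loss of sulfur dioxide from `O=[S:9]1(=O)[CH2:1][CH:6]=[CH:7][C@@H:4]1C1CC1`, and which number does the word "barrier" name? The drawn molecule holds a five-membered ring of one sulfur and four carbons. In it S9 carries two oxygens, C1 is a methylene end, C4 bears a cyclopropyl group, and C6 and C7 share the ring double bond. The step is read off the two sides: C1-S9 and C4-S9 break, C6-C7 drops to a single bond, and C1-C6 and C7-C4 each rise to a double bond.

The forecaster reasoned that both carbon-sulfur bonds should break in one concerted event. The cyclopropyl group on C4 should ease this loss, since its bent ring bonds would stabilize the p-type orbital developing there as C4-S9 lengthens. The forecaster argued that the sulfur-oxygen bonds kept in the product and the new conjugated diene should outweigh the two carbon-sulfur bonds lost. It concluded that the products should lie beneath the reactant in electronic energy.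

For the energies that come next, barriers are counted from the reactant at its lowest located minimum; unless something else is named they are given in electronic energy, in the gas phase, at ωB97M-V/def2-TZVP//B3LYP-D3(BJ)/def2-SVP. The bare electronic energy is the natural place to begin, and the calculation gives a barrier of 30.5 kcal/mol in electronic energy above the reactant at its lowest located minimum at ωB97M-V/def2-TZVP//B3LYP-D3(BJ)/def2-SVP in the gas phase. The blind forecast of 31.0 kcal/mol for the barrier in electronic energy above the reactant at its lowest located minimum at ωB97M-V/def2-TZVP//B3LYP-D3(BJ)/def2-SVP in the gas phase lies 0.5 kcal/mol over the calculated value and counts as a hit.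

The kind of energy is the first thing to vary. Zero-point energy comes in with a barrier of 28.6 kcal/mol in electronic energy with zero-point energy above the reactant at its lowest located minimum at ωB97M-V/def2-TZVP//B3LYP-D3(BJ)/def2-SVP in the gas phase. Enthalpy is the next kind, with a barrier of 29.0 kcal/mol in enthalpy above the reactant at its lowest located minimum at ωB97M-V/def2-TZVP//B3LYP-D3(BJ)/def2-SVP in the gas phase.

The free energy of activation is the free-energy difference between the transition state and the reactant, the quantity that enters the rate of a step. In its harmonic form the saddle point stands at a barrier of 28.0 kcal/mol in free energy (harmonic, 1 atm) above the reactant at its lowest located minimum at ωB97M-V/def2-TZVP//B3LYP-D3(BJ)/def2-SVP in the gas phase. Going from electronic energy to free energy (harmonic, 1 atm) at B3LYP-D3(BJ)/def2-SVP in the gas phase lowers the barrier, counted from the reactant at its lowest located minimum, by 2.5 kcal/mol. The treatment of the low modes is the next choice, and here the calculation arrives at a barrier of 28.0 kcal/mol in free energy (low modes after Grimme, 1 atm) above the reactant at its lowest located minimum at ωB97M-V/def2-TZVP//B3LYP-D3(BJ)/def2-SVP in the gas phase. The standard state is the remaining choice, which brings a barrier of 28.0 kcal/mol in free energy (low modes after Grimme, 1 M) above the reactant at its lowest located minimum at ωB97M-V/def2-TZVP//B3LYP-D3(BJ)/def2-SVP in the gas phase.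

Then there is the starting point of the count. The reactant end of the path offers a minimum of its own, and from there the climb comes out as a barrier of 30.5 kcal/mol in electronic energy above the minimum at the reactant end of the path at ωB97M-V/def2-TZVP//B3LYP-D3(BJ)/def2-SVP in the gas phase.

The last question concerns the whole step. Its two sides are the ring and the pair `O=S=O` and `C=C/C=C/C1CC1`, and for these the calculation has a reaction energy of 15.8 kcal/mol in electronic energy between the separate, relaxed molecules of the two sides at ωB97M-V/def2-TZVP//B3LYP-D3(BJ)/def2-SVP in the gas phase. The blind forecast of -8.0 kcal/mol for the reaction energy in electronic energy between the separate, relaxed molecules of the two sides at ωB97M-V/def2-TZVP//B3LYP-D3(BJ)/def2-SVP in the gas phase lies 23.8 kcal/mol under the calculated value.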